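Look at what sits on the reacting atoms in `C=C[C:3]#[N+:7][O-:6].C/[N:4]=[CH:9]/CC(F)F>>C=C[C:3]1=[N:7][O:6][C@H:9](CC(F)F)[N:4]1C`. In the first molecule, C3 carries a vinyl group and is joined to N7, which carries a formal plus charge. N7 is bonded to O6, which carries a formal minus charge. In the second molecule, N4 carries a methyl group, while C9 carries a hydrogen and a two-carbon chain that ends in a carbon with two fluorines. The drawing of the product joins C3 to N4 and O6 to C9, so two new bonds form: C3-N4 and O6-C9. N4-C9 drops to a single bond. C3-N7 is drawn triple in the reactant and double in the product. The product has a ring of five atoms, with the vinyl group and the methyl group still in place on it.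

The step drawn here, read from left to right, is a 1,3-dipolar cycloaddition of a nitrile oxide to an imine.

How high is the climb to the saddle point? From what starting point is that height counted? And how far does the number move when the same geometries go to other levels?

Unless something else is named, an energy here is an electronic energy at ωB97M-V/def2-TZVP on geometries from B3LYP-D3(BJ)/def2-SVP in the gas phase, and a barrier is counted from the separated molecules. For this pair, the calculation finds a barrier of 7.8 kcal/mol in electronic energy above the separated molecules at ωB97M-V/def2-TZVP//B3LYP-D3(BJ)/def2-SVP in the gas phase. There is a second place to start from: the complex of the two molecules, the minimum at the reactant end of the path. From there the climb comes out as a barrier of 15.0 kcal/mol in electronic energy above the complex of the two partners at ωB97M-V/def2-TZVP//B3LYP-D3(BJ)/def2-SVP in the gas phase.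

Now the same question for the level that produced the structures. Counted from the complex of the two partners the barrier in electronic energy at B3LYP-D3(BJ)/def2-SVP in the gas phase is 10.1 kcal/mol higher than counted from the separated molecules. Keep basis-set superposition in mind: with a double-zeta basis, partners that sit close use each other's basis functions, so the complex and the saddle point both come out a few kcal/mol too low relative to the separated molecules.

That settles the starting points, so the next thing to look at is the method. Keep every structure as it is and work out only the energies again. With the saddle point and the minima on both sides kept as optimised at B3LYP-D3(BJ)/def2-SVP, the barrier in electronic energy above the separated molecules in the gas phase comes to 2.7 kcal/mol at B3LYP-D3(BJ)/def2-SVP, 2.3 kcal/mol at B3LYP-D3(BJ)/6-31G(d), 3.4 kcal/mol at PBE0-D3(BJ)/def2-SVP, 6.2 kcal/mol at ωB97X-D/def2-SVP and 7.8 kcal/mol at ωB97M-V/def2-TZVP.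

Each swap can also be taken alone, beginning with the one that changes the basis set. In electronic energy in the gas phase, the change from B3LYP-D3(BJ)/def2-SVP to B3LYP-D3(BJ)/6-31G(d)//B3LYP-D3(BJ)/def2-SVP moves the barrier, counted from the separated molecules, by 0.4 kcal/mol, which counts as about the same. Next comes a change of functional. In electronic energy in the gas phase, the change from B3LYP-D3(BJ)/def2-SVP to PBE0-D3(BJ)/def2-SVP//B3LYP-D3(BJ)/def2-SVP moves the barrier, counted from the separated molecules, by 0.7 kcal/mol, which counts as about the same. One more swap remains. In electronic energy in the gas phase, the change from B3LYP-D3(BJ)/def2-SVP to ωB97X-D/def2-SVP//B3LYP-D3(BJ)/def2-SVP raises the barrier, counted from the separated molecules, by 3.5 kcal/mol.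

Where does the step lead once the ring is closed? The step has a -29.9 kcal/mol reaction energy in electronic energy between the minima at the two ends of the path at B3LYP-D3(BJ)/def2-SVP in the gas phase. It also has a -38.4 kcal/mol reaction energy in electronic energy between the minima at the two ends of the path at ωB97M-V/def2-TZVP//B3LYP-D3(BJ)/def2-SVP in the gas phase.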